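`C=CC[N+:8](=[CH2:4])[O-:9].C=CC[CH:7]=[CH2:5]>>C=CC[N:8]1[CH2:4][C@H:7](CC=C)[CH2:5][O:9]1`

`C=CC[N+:8](=[CH2:4])[O-:9].C1CC1[CH:7]=[CH2:5]>>C=CC[N:8]1[CH2:4][C@H:7](C2CC2)[CH2:5][O:9]1`

One class holds both reactions shown: taken from left to right as drawn, either one is a 1,3-dipolar cycloaddition of a nitrone to an alkene.

The single change between the two structures lies on C7: the allyl member carries an allyl group there, the cyclopropyl member a cyclopropyl group. On the left-hand side of each reaction stand two molecules. One is the nitrone, identical in both members: N8 bears a positive formal charge, an allyl group and O9, which bears the negative formal charge, and N8 is double-bonded to the methylene carbon C4. The other is the alkene, with C7 double-bonded to the terminal methylene carbon C5. On the right-hand side stands one molecule, without formal charges, holding a ring of five atoms: N8, C4, C7, C5 and O9. Two bonds form, C4-C7 and O9-C5. C4-N8 drops to a single bond, and C7-C5 drops to a single bond. The changed group sits on an atom whose bonds change, on both sides of each reaction. On the left, C7 holds it as a substituent of the double bond; on the right, C7 is a ring atom bonded to C4 and C5. In the allyl member a methylene carbon of the group is the atom bonded to C7, in the cyclopropyl member a ring carbon of the group.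

Neither the level nor the medium changes: each number is a reaction energy at B3LYP-D3(BJ)/def2-SVP in the gas phase; lower means more negative or less positive, and a lower member is named only where the two differ by more than 1.0 kcal/mol; the four numbers rest on the structures optimised at B3LYP-D3(BJ)/def2-SVP, on which the harmonic frequencies are computed at the same level; a reaction energy is, for both members, the difference between the separate, relaxed molecules of the two sides, left-hand side subtracted from right-hand side; the conditions behind a free energy are an ideal gas at 1 atm for each molecule, and 298.15 K; both reactions join two molecules into one; the entropy lost with the free motion of two molecules enters only the free energy, with a plus sign.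

For the reaction energy in electronic energy the calculation returns -31.4 kcal/mol for the allyl member and -29.3 kcal/mol for the cyclopropyl member; the two differ by 2.1 kcal/mol, with the allyl member the lower.

The allyl member's reaction energy in free energy amounts to -13.7 kcal/mol, the cyclopropyl member's to -11.7 kcal/mol: a difference of 2.0 kcal/mol, and the allyl member lies lower.

The difference, the cyclopropyl member's reaction energy less the allyl member's, is itself a reaction energy: that of a formal exchange, the cyclopropyl member's reaction run forwards and the allyl member's run backwards.

The allyl member's reaction energy shifts by +17.7 kcal/mol between electronic energy and free energy; the cyclopropyl member's shifts by +17.6 kcal/mol; with its sign, the difference is +2.1 kcal/mol before and +2.0 kcal/mol after the change, 0.1 kcal/mol apart.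

In this class, where 542 pairs of 654 reactions are counted, this change of the kind of energy shifts a reaction energy by 17.4 kcal/mol and the difference within a pair by 0.5 kcal/mol, median sizes; in eight pairs out of ten the difference changes by at most 1.0 kcal/mol; a lower member can be named in electronic energy in 389 pairs: in free energy the same member is lower in 361, the other in none, and the call is too close in 28; this pair is one of the pairs counted for the class.

In the case of one more pair from this class, the difference in free energy can be put equal to the one in electronic energy, a rule that is off by 1.0 kcal/mol or less eight times out of ten; in 361 of the 389 ranked pairs the lower member stays the same; one reaction energy alone shifts by 17.4 kcal/mol in the median, at least double the 0.5 kcal/mol of a difference; the accuracy of the harmonic treatment is not what these counts test.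

The rule, applied to this pair, misses by 0.1 kcal/mol, within the 1.0 kcal/mol allowed; the ranking is the same both times: the allyl member lies lower in electronic energy and in free energy.

How often such an estimate holds was counted on some computed cases of the class; for further cases it may hold less often.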